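Which groups sit on or next to the reacting atoms? The step is drawn as `C[N+:9](=[CH2:6])[C-:4](C(=O)CC#N)[C:2](CC#N)=[O:3]>>C[N:9]1[CH2:6][O:3][C:2](CC#N)=[C:4]1C(=O)CC#N`. In the reactant, N9 carries a methyl group and a formal positive charge, and it is double-bonded to the methylene carbon C6. Its other neighbour, C4, carries a formal negative charge and two acyl groups. One is a cyanoacetyl group. The other is the carbonyl of C2 and O3, with a cyanomethyl group on C2.

The step drawn here, read from left to right, is a ring closure of an acyl azomethine ylide to a 4-oxazoline.

Which new bond does the drawing demand? C6-O3 forms, joining the methylene carbon to the carbonyl oxygen. The reactant links these two atoms through a chain: C6 to N9, N9 to C4, C4 to C2, and C2 to O3.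

Which drawn bonds change their order? N9-C6 drops to a single bond, C2-O3 drops to a single bond, and C4-C2 rises to a double bond.

What becomes of the formal charges? N9 and C4 are both neutral as drawn in the product.

What ring results? The product holds a five-membered ring.

Every barrier is taken from the reactant at its lowest located minimum; every structure stays as optimised in the gas phase; a solvent model changes the energy alone; one level serves throughout, B3LYP-D3(BJ)/def2-SVP, and the energies are electronic.

This step has a barrier of 3.4 kcal/mol in the gas phase and one of 3.3 kcal/mol in a conductor-like polarizable continuum model of toluene, and the shift is -0.1 kcal/mol.

In the class as counted, 43 steps, a median shift of +0.6 kcal/mol is found, and a span of +0.2 kcal/mol to +1.0 kcal/mol for eight of ten; this step is one of the counted; it lies below that span.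

Where a further step of this class comes in, add 0.6 kcal/mol to the value in the gas phase, and the result estimates that step's barrier in the conductor-like model of toluene; that estimate has a margin of 0.4 kcal/mol, the span's greatest distance from the median; that margin is on the change of medium alone; at 0.4 kcal/mol the margin is over half of the median's 0.6 kcal/mol: the rule says which way the barrier shifts rather than how far.

On the present step 3.4 kcal/mol plus 0.6 kcal/mol comes out at 4.0 kcal/mol, while the conductor-like model of toluene gives 3.3 kcal/mol; the two lie 0.7 kcal/mol apart, outside the margin; had nothing been added, only 0.1 kcal/mol would lie between the two: this step is served better without the rule.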